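How high is the barrier for opening this four-membered ring, and which number should I quote as "the barrier"?

Let us begin with the drawing: `CC(C)O[C@H:2]1[C:5](C)=[CH:6][C:9]1=O>>CC(C)O/[CH:2]=[C:5](/C)[CH:6]=[C:9]=O`. On the left, C2, C5, C6 and C9 make up a four-membered ring. C2 carries the isopropoxy group and one hydrogen. Its ring neighbour C5 carries a methyl group, C6 carries one hydrogen, and C9 is the carbonyl carbon. The C9-C2 bond breaks. C5-C2 rises to a double bond, C9-C6 rises to a double bond, and C6-C5 drops to a single bond. The step drawn here, read from left to right, is an electrocyclic ring opening of a cyclobutenone to a vinylketene.

Before any calculation, what might the structures lead us to anticipate? The forecaster reasoned that the isopropoxy group would ease the opening only on outward rotation. The forecaster reasoned that the product as drawn would come from inward rotation. It argued that this inward path would be the poorer one electronically and would push the isopropoxy group toward the ketene arm. The forecaster expected a barrier above that of a plain cyclobutenone. The forecaster reasoned that opening the ring should pay back stored energy but that losing a carbon-carbon sigma bond to a ketene should cost more. It thought that conjugation from the isopropoxy group to the ketene should temper that cost. The forecaster expected a product lying above the reactant.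

Now for the energies. Barriers are counted from the reactant at its lowest located minimum; unless something else is named they are given in electronic energy, in the gas phase, at ωB97M-V/def2-TZVP//B3LYP-D3(BJ)/def2-SVP. The saddle point stands at a 38.2 kcal/mol barrier in electronic energy above the reactant at its lowest located minimum at ωB97M-V/def2-TZVP//B3LYP-D3(BJ)/def2-SVP in the gas phase. The blind forecast of 32.0 kcal/mol for the barrier in electronic energy above the reactant at its lowest located minimum at ωB97M-V/def2-TZVP//B3LYP-D3(BJ)/def2-SVP in the gas phase lies 6.2 kcal/mol under the calculated value.

That saddle point is one structure, yet its height can be quoted in several ways, so let us go through them patiently. With zero-point energy included, the figure is a 36.0 kcal/mol barrier in electronic energy with zero-point energy above the reactant at its lowest located minimum at ωB97M-V/def2-TZVP//B3LYP-D3(BJ)/def2-SVP in the gas phase. Enthalpy gives a 36.2 kcal/mol barrier in enthalpy above the reactant at its lowest located minimum at ωB97M-V/def2-TZVP//B3LYP-D3(BJ)/def2-SVP in the gas phase.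

What sets the rate of a step is the work of carrying the reactant to the transition state, with heat and disorder both counted. The harmonic treatment gives a 35.2 kcal/mol barrier in free energy (harmonic, 1 atm) above the reactant at its lowest located minimum at ωB97M-V/def2-TZVP//B3LYP-D3(BJ)/def2-SVP in the gas phase. The treatment of low modes brings a 35.6 kcal/mol barrier in free energy (low modes after Grimme, 1 atm) above the reactant at its lowest located minimum at ωB97M-V/def2-TZVP//B3LYP-D3(BJ)/def2-SVP in the gas phase. Changing the standard state leads to a 35.2 kcal/mol barrier in free energy (harmonic, 1 M) above the reactant at its lowest located minimum at ωB97M-V/def2-TZVP//B3LYP-D3(BJ)/def2-SVP in the gas phase and a 35.6 kcal/mol barrier in free energy (low modes after Grimme, 1 M) above the reactant at its lowest located minimum at ωB97M-V/def2-TZVP//B3LYP-D3(BJ)/def2-SVP in the gas phase.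

Next, where does the count start? The path has a minimum of its own at the reactant end, and the count from there comes to a 36.6 kcal/mol barrier in electronic energy above the minimum at the reactant end of the path at ωB97M-V/def2-TZVP//B3LYP-D3(BJ)/def2-SVP in the gas phase.

Finally, where does the step lead? The path ends with a reaction energy of -4.6 kcal/mol in electronic energy between the minima at the two ends of the path at ωB97M-V/def2-TZVP//B3LYP-D3(BJ)/def2-SVP in the gas phase. The same path also has a reaction energy of -8.5 kcal/mol in electronic energy between the minima at the two ends of the path at B3LYP-D3(BJ)/def2-SVP in the gas phase. The two sides have a reaction energy of -3.0 kcal/mol in electronic energy between the separate, relaxed molecules of the two sides at ωB97M-V/def2-TZVP//B3LYP-D3(BJ)/def2-SVP in the gas phase. The blind forecast of 7.0 kcal/mol for the reaction energy in electronic energy between the separate, relaxed molecules of the two sides at ωB97M-V/def2-TZVP//B3LYP-D3(BJ)/def2-SVP in the gas phase lies 10.0 kcal/mol over the calculated value.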